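Start with the groups on the reacting atoms, and keep the labelled reaction in front of you: `CO[C:2](=[O:1])[N-:4][N+:5]#[C:9]c1ccc([N+](=O)[O-])cc1>>CO[c:2]1[o:1][c:9](-c2ccc([N+](=O)[O-])cc2)[n:5][n:4]1`. The step drawn here, read from left to right, is a ring closure of an N-acyl nitrile imine to a 1,3,4-oxadiazole. The ring closes through the carbonyl oxygen of the alkoxycarbonyl group on nitrogen, not through that group's alkoxy oxygen. What sits on C2? A methoxy group, the doubly bonded O1 and N4, so C2 is the carbon of the alkoxycarbonyl group. What sits on C9? A para-nitrophenyl group and, by a triple bond, N5. N4 carries a formal negative charge and N5 a formal positive one, and these two nitrogens are bonded to each other. The left-hand molecule is an open chain, with O1, C2, N4, N5 and C9 in a row. Which bond is new? C9-O1 forms, and it joins the two ends of that chain. The right-hand molecule is a ring of five atoms: O1 stands between the ring carbons C2 and C9, and N4 and N5 complete the ring on the other side. What becomes of the bonds along the chain? Read the ring with its double bonds drawn out. C2-O1 drops to a single bond. N4-C2 rises to a double bond. C9-N5 is drawn triple on the left and double on the right. And the formal charges on N4 and N5? In the right-hand molecule both atoms are neutral. Each barrier stands above the reactant at its lowest located minimum; a solvent model enters by single points alone, on the geometries optimised in the gas phase; the barriers told here are electronic energies, all at B3LYP-D3(BJ)/def2-SVP. The barrier of this step is 11.2 kcal/mol in the gas phase, 12.5 kcal/mol in a conductor-like polarizable continuum model of acetonitrile: the change of medium shifts the barrier by +1.3 kcal/mol. Among the steps counted for the class, 134 in all, a median shift of +1.5 kcal/mol is found, and a span of +0.6 kcal/mol to +1.9 kcal/mol for eight of ten; this step, itself counted, lies within that span. With a further step of the class in view, to get the barrier in the conductor-like model of acetonitrile, add 1.5 kcal/mol to the one in the gas phase; the margin that goes with the estimate is 0.9 kcal/mol, the span's greatest distance from the median; the margin is as wide as the shift scatters in the class and says nothing of a model's accuracy; at 0.9 kcal/mol the margin is over half of the median's 1.5 kcal/mol: the rule says which way the barrier shifts rather than how far. This step's barrier by the rule is 11.2 kcal/mol plus 1.5 kcal/mol, which is 12.7 kcal/mol, and the calculation in the conductor-like model of acetonitrile has 12.5 kcal/mol; the gap, 0.2 kcal/mol, lies inside the margin; without the 1.5 kcal/mol of the rule the gap is 1.3 kcal/mol.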